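How high is the barrier when this palladium alkyl passes a hydrogen to its metal? Here is the step: `[Pd+:3]<-1(<-[P:2](C)(C)CC[P:1]1(C)C)[C@H:6]([CH2:5]c1c(c(Cl)ccc1)C(=O)OCN1C([C@@H](CCC)N(C)S1(=O)=O)=O)C(=O)OC>>[PdH+:3]<-1<-2(<-[CH:5](c3cccc(Cl)c3C(=O)OCN3C(=O)[C@@H](CCC)N(C)S3(=O)=O)=[CH:6]2C(OC)=O)<-[P:2](CC[P:1]1(C)C)(C)C`

The step is the loss of a beta hydrogen from a cationic palladium alkyl to the metal. An arrow in the drawing shows a ligand atom that lends electrons to the metal, and neighbouring carbons with arrows are held side-on as one unit. Behind both geometries and energies stands OrbMol v2 (a neural network potential). At the start Pd3 holds bis(dimethylphosphino)ethane, while C6 carries a methyl ester and C5 carries a chlorinated aryl ring. At the start H5 and C5 are held by Pd3 in an agostic contact that is not drawn. As drawn, Pd3-H5 forms, and C5-H5 breaks; C5 joins Pd3 as part of the bound alkene.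

The forecaster saw the kind of step, the drawing and a short note on the start, and no number. It took the starting form for a complex already leaning its C5-H5 bond into the open site on the cationic metal, which made the step look short, mostly a slide of H5 from carbon to metal, with a small barrier. It reasoned that the rigid, strongly donating chelate held the square arrangement and gave the metal enough electrons to push into the carbon-hydrogen antibonding orbital, while the positive charge kept the metal hungry for that bond. Two features looked costly: the ester on C6 made the metal-carbon bond more polar and left the emerging alkene electron-poor, a weaker partner for a cation, though the aryl ring on C5 offered some relief, and that ortho-substituted ring had to rotate toward the alkene plane. With H5 ending opposite a phosphorus, a poor pairing of two strong donors, it placed the hydride-alkene form above the agostic form, making the step mildly uphill. It therefore put the top of the barrier late, near the final form in energy and structure, with the palladium-hydrogen bond almost made and the carbon-hydrogen bond well stretched but not fully broken.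

OrbMol v2 approximates ωB97M-V/def2-TZVPD, and a small network trained at this level on similar steps corrected its electronic energies. The system carries a single positive charge, and the counterion was left out. The zero is the starting form, with gas-phase electronic energy, if nothing else is said. The computation finds a barrier that comes to 3.9 kcal/mol in electronic energy. One initial conformer lies behind the barrier. The forecast of 6.0 kcal/mol for the barrier in electronic energy came out 2.1 kcal/mol too high. Counted from the start, the final form is 2.2 kcal/mol higher in electronic energy, and in one direction, forward or back, the barrier lies near the method's error. The guess of 3.5 kcal/mol for the end minus the start in electronic energy turned out 1.3 kcal/mol too high. The thermal treatment gives 2.5 kcal/mol as the free energy of activation at 298 K and one atmosphere (low modes after Grimme), and in free energy at 298 K the end lies at 0.7 kcal/mol against the start. The thermal terms stem from the uncorrected potential. Zero-point energy is not part of the electronic energies, and a hydrogen moves in this step.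

Turning to the moving hydrogen, C5-H5 passes from 1.20 Å in the starting form to 1.70 Å at the top of the barrier. On C5-H5 in the transition structure the forecaster gave 1.45 Å, which is 0.25 Å too short. Pd3-H5 is 1.59 Å at the top of the barrier and 1.57 Å in the final form. The guess for Pd3-H5 at the saddle point, 1.62 Å, came out 0.03 Å too long. Meanwhile, Pd3-C5 moves from 2.32 Å in the starting form to 2.28 Å at the top of the barrier. In the starting form Pd3-C6 is 2.06 Å, at the top of the barrier 2.16 Å, in the final form 2.27 Å. In the starting form C6-C5 is 1.49 Å, at the top of the barrier 1.41 Å, in the final form 1.37 Å. On the chelate, Pd3-P1 runs from 2.26 Å through 2.33 Å at the top of the barrier to 2.37 Å, and Pd3-P2 moves from 2.33 Å through 2.27 Å at the top of the barrier to 2.24 Å. On Pd3, C6 lies opposite P2 at the start and the former H5 opposite P1 at the end, and no rearranged form was calculated. The bound alkene ends with its two groups on opposite sides of the double bond. The other steps of the cycle were not computed.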